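`C=CC[C@@H]1C[C@H:3]2[CH:4]=[C:2](C(=O)OC)[C@@H:9]1[O:6][C:7]2=O`

C3-C7 and C9-O6 are the bonds to look at, along with the new double bonds that have to be made, in `C=CC[C@@H]1C[C@H:3]2[CH:4]=[C:2](C(=O)OC)[C@@H:9]1[O:6][C:7]2=O>>C=CC[C@@H]1C[CH:3]=[CH:4][C:2](C(=O)OC)=[CH:9]1.O=[C:7]=[O:6]`. The step drawn here, read from left to right, is a retro-Diels-Alder loss of carbon dioxide from the bicyclic adduct of a 2-pyrone and an alkene. The reactant, `C=CC[C@@H]1C[C@H:3]2[CH:4]=[C:2](C(=O)OC)[C@@H:9]1[O:6][C:7]2=O`, has a six-membered carbon ring made up of C3, C4, C2, C9 and two unlabelled carbons. A bridge of O6 and the carbonyl carbon C7 spans that ring from C9 to C3, making C3 and C9 the bridgeheads. C3 bears one hydrogen and is bonded to C4, C7 and a ring methylene. C9 bears one hydrogen and is bonded to C2, O6 and the ring carbon that carries the allyl group. Between C4 and C2 lies the ring's double bond; C4 bears one hydrogen and C2 carries the methyl ester group. C7 also holds a carbonyl oxygen. In this step, C3-C7 breaks and C9-O6 breaks, and the bridge leaves as carbon dioxide, `O=[C:7]=[O:6]`, in which O6-C7 rises to a double bond. In the ring, C4-C2 drops to a single bond, while C3-C4 and C2-C9 each rise to a double bond. The ring of `C=CC[C@H]1[CH:9]=[C:2](C(=O)OC)[CH:4]=[CH:3]C1` now holds two double bonds linked through C4-C2; C3, C4 and C9 each bear one hydrogen, and C2 bears the ester group. Gas phase, electronic energies, barriers from the reactant at its lowest located minimum; the geometries come from B3LYP-D3(BJ)/def2-SVP. -2.3 kcal/mol: by so much this step's barrier moves from B3LYP-D3(BJ)/def2-SVP, 32.5 kcal/mol, to B3LYP-D3(BJ)/def2-TZVP, 30.2 kcal/mol. Among the 244 steps of its class computed alike the median move is -2.4 kcal/mol; between -3.0 kcal/mol and -1.9 kcal/mol lie eight of ten: this step lies inside that span. What to allow for on a next step of this class computed alike: 0.6 kcal/mol around the barrier at B3LYP-D3(BJ)/def2-SVP with the class's median added, as in eight of ten or more of these steps. Taken as it is, this step's barrier at B3LYP-D3(BJ)/def2-SVP misses the one at B3LYP-D3(BJ)/def2-TZVP by 2.3 kcal/mol; the class's median added gives a sum of 30.1 kcal/mol, 0.1 kcal/mol away: within the allowance. This step is itself among the 244 steps counted. B3LYP-D3(BJ)/def2-TZVP puts this step's barrier too low: on the same geometries ωB97M-V/def2-TZVP gives 39.1 kcal/mol.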